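In `C[c:8]1[cH:7][cH:5]oc(=O)[cH:1]1.CC(=O)[C:9]#[CH:6]>>CC(=O)[C:9]1=[CH:6][C@@H:5]2OC(=O)[C@H:1]1[C:8](C)=[CH:7]2`, a methyl group stands on C8, next to C1, and C1 is bonded to the lactone carbonyl carbon; C5 carries the ring oxygen, C9 carries an acetyl group, and C6 carries a hydrogen.

The step drawn here, read from left to right, is a Diels-Alder reaction of a 2-pyrone with an alkyne.

On the left stand two molecules: a six-membered unsaturated lactone, whose ring holds C1, C8, C7 and C5, and a ketone that ends in the terminal triple bond C9-C6. On the right stands one molecule, a bicyclic lactone. Two bonds are new on the product side, C1-C9 and C5-C6, and none is drawn as gone. These two bonds close a six-membered carbocycle of C1, C9, C6, C5, C7 and C8, and the carbonyl carbon and oxygen of the lactone bridge C1 and C5 across it. Written with localised bonds, the lactone ring on the left has double bonds at C1-C8 and C7-C5; each is a single bond in the product. C8-C7 rises to a double bond, and C9-C6 is a double bond in the product. C1 and C5 each hold one hydrogen and are the two stereocentres drawn on the right.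

The geometries come from B3LYP-D3(BJ)/def2-SVP and stay the same at both levels; all energies are electronic energies in the gas phase; a reaction energy is the difference between the separate, relaxed molecules of the two sides. This step's reaction energy reads -39.7 kcal/mol at M06-2X/def2-TZVP and -43.9 kcal/mol at ωB97M-V/def2-TZVP, a shift of -4.2 kcal/mol. In this class, with 389 steps counted, shifts run from -5.9 kcal/mol to -4.3 kcal/mol in eight cases of ten, with a median of -4.9 kcal/mol; this step is among those counted and lies over that span. As to a further step of the class, the estimate of the reaction energy at ωB97M-V/def2-TZVP is the value at M06-2X/def2-TZVP less 4.9 kcal/mol, usually to within 1.0 kcal/mol, that span's farthest reach from its median; it is the shift's spread that the margin measures: how near either level comes to the true value is another matter. For this step the rule yields -39.7 kcal/mol less 4.9 kcal/mol, that is -44.6 kcal/mol; at ωB97M-V/def2-TZVP the calculation gives -43.9 kcal/mol, 0.7 kcal/mol away, inside the margin; a step beyond the span's end nearer the median can still lie inside the margin, which is the span's longer side.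

How often such an estimate holds was counted on some computed cases of the class; for further cases it may hold less often.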